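Let us put the two reactants side by side on the board: `[CH2:7]=[CH:4][CH2:5][S:6][C:2](=[CH2:1])C(C)(C)C` and `[CH2:7]=[CH:4][CH2:5][S:6][C:2](=[CH2:1])C(=O)OCC`. In each, C2 holds S6 and a double bond to C1, and S6 holds the allyl chain through C5. The one change is the group on C2: a tert-butyl group in one member, an ethoxycarbonyl group in the other. Now we trace what has to happen. C1-C7 forms, S6-C5 breaks, C2-S6 rises to a double bond, C1-C2 drops to a single bond, C5-C4 rises to a double bond and C4-C7 drops to a single bond. The group therefore sits on C2, directly next to C1 and S6, the atoms at which the forming and the breaking bond end.

What might that group do? The forecaster reasoned that the transition state would carry charge separation, with cationic character on the allyl part and negative character on the part holding S6, C2 and C1. The forecaster mistakenly expected the ethoxycarbonyl group to take up that negative charge by conjugation; such a charge would lie on S6 and C1, and cannot spread by resonance into a group on the middle carbon, C2. From that mistaken premise, it reasoned that this conjugation would be worth more in the transition state than in the reactant. The forecaster thought the tert-butyl group could delocalize no charge. The forecaster concluded that the ethoxycarbonyl member would have the lower barrier, and it guessed a size for the gap.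

Barriers are counted from the reactant at its lowest located minimum; unless something else is named they are given in electronic energy, in the gas phase, at ωB97M-V/def2-TZVP//B3LYP-D3(BJ)/def2-SVP. On the direction of the difference, the blind forecast that the ethoxycarbonyl member would have the lower barrier holds: the barrier in electronic energy above the reactant at its lowest located minimum at ωB97M-V/def2-TZVP//B3LYP-D3(BJ)/def2-SVP in the gas phase for the ethoxycarbonyl member, 23.4 kcal/mol, is lower than that for the tert-butyl member, 25.9 kcal/mol. As for its size, the blind forecast of 3.0 kcal/mol for the gap by which the ethoxycarbonyl member would lie below the other, both barriers taken in electronic energy above the reactant at its lowest located minimum at ωB97M-V/def2-TZVP//B3LYP-D3(BJ)/def2-SVP in the gas phase, came out 0.5 kcal/mol too large, which counts as a hit. With the ethoxycarbonyl group on C2 in place of the tert-butyl group, the barrier in electronic energy above the reactant at its lowest located minimum at ωB97M-V/def2-TZVP//B3LYP-D3(BJ)/def2-SVP in the gas phase of the ethoxycarbonyl member lies 2.5 kcal/mol below that of the tert-butyl member.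

Now we look at each transition state. Take the forming bond at C1. C1-C7 at the transition state of the tert-butyl member, 2.15 Å, is longer than that bond at the transition state of the ethoxycarbonyl member, 2.04 Å. Next comes the breaking bond at S6. S6-C5 at the transition state of the tert-butyl member, 2.37 Å, is longer than that bond at the transition state of the ethoxycarbonyl member, 2.25 Å.

To speak of how far each bond has come we need a scale: bond orders are Wiberg bond orders in the IAO basis, at B3LYP-D3(BJ)/def2-SVP. How far have the two bonds come, then? The mean share of their change in bond order that the two forming and breaking bonds have made at the transition state of the tert-butyl member, 48%, and that at the transition state of the ethoxycarbonyl member, 48%, are about the same. And how evenly do they change? The synchronicity at the transition state of the tert-butyl member, 0.89, is smaller than that at the transition state of the ethoxycarbonyl member, 0.96. Where on the path do these saddle points stand? The transition state is central in both members.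

Where does the step end? The reaction energy in electronic energy between the separate, relaxed molecules of the two sides at ωB97M-V/def2-TZVP//B3LYP-D3(BJ)/def2-SVP in the gas phase for the tert-butyl member, -4.3 kcal/mol, is lower than that for the ethoxycarbonyl member, -0.2 kcal/mol. Back to the barriers for a moment: the barrier in electronic energy above the reactant at its lowest located minimum at B3LYP-D3(BJ)/def2-SVP in the gas phase for the tert-butyl member, 18.9 kcal/mol, and that for the ethoxycarbonyl member, 18.3 kcal/mol, are about the same.

Does the C1-C7 distance at the transition state go along with the barrier here?

In this pair the lower barrier in electronic energy above the reactant at its lowest located minimum at ωB97M-V/def2-TZVP//B3LYP-D3(BJ)/def2-SVP in the gas phase goes with the shorter C1-C7 distance at the transition state.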